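Two new bonds have to be made in `O=[C:2]=[C:6](F)F.CC(C)(Cl)[C:1]#[CH:4]>>CC(C)(Cl)[C:1]1=[CH:4][C:2](=O)[C:6]1(F)F`: C6-C1 and C2-C4. Nothing is broken outright: C6-C2, the double bond of the ketene, drops to a single bond, and C4-C1, the triple bond of the alkyne, becomes the double bond of the product. C6 brings two fluorines, C2 keeps its oxygen as a carbonyl group, C1 carries the tertiary carbon with its chlorine and two methyl groups, and C4 keeps its hydrogen. The step drawn here, read from left to right, is a [2+2] cycloaddition of a ketene with an alkyne to a cyclobutenone. The product holds a four-membered ring, in which the carbonyl carbon is joined to the hydrogen-bearing alkene carbon on one side and to the difluorinated carbon on the other.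

How high is the saddle point on the way to this ring? And how far does that number differ from level to level? The saddle point and the minima on both sides were optimised at B3LYP-D3(BJ)/def2-SVP, and every other level here is a single point on those structures. What follows is electronic energy at B3LYP-D3(BJ)/def2-SVP in the gas phase, with each barrier counted from the separated molecules, wherever nothing else is named. The calculation gives the step a 1.4 kcal/mol barrier above the separated molecules, in electronic energy at B3LYP-D3(BJ)/def2-SVP in the gas phase. A second starting point for the count is the complex of the two partners. From there the step has a 6.5 kcal/mol barrier above the complex of the two partners, in electronic energy at B3LYP-D3(BJ)/def2-SVP in the gas phase. Counted from the complex of the two partners the barrier in electronic energy at B3LYP-D3(BJ)/def2-SVP in the gas phase is 5.1 kcal/mol higher than counted from the separated molecules. The depth of the complex is no sharp number here: in a double-zeta basis close partners borrow each other's basis functions, and that lowers both the complex and the transition state by a few kcal/mol against the separated molecules. What separates the two ends of the step? The overall change comes out as a -76.9 kcal/mol reaction energy between the separate, relaxed molecules of the two sides, in electronic energy at B3LYP-D3(BJ)/def2-SVP in the gas phase.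

Now the other levels, one after the other, each on the structures already found. What does PBE0-D3(BJ)/def2-TZVP give? Its single points put the step at a 1.6 kcal/mol barrier above the separated molecules, in electronic energy at PBE0-D3(BJ)/def2-TZVP//B3LYP-D3(BJ)/def2-SVP in the gas phase. In electronic energy in the gas phase, the change from B3LYP-D3(BJ)/def2-SVP to PBE0-D3(BJ)/def2-TZVP//B3LYP-D3(BJ)/def2-SVP moves the barrier, counted from the separated molecules, by 0.2 kcal/mol: the two values count as about the same. The second starting point gives a 4.1 kcal/mol barrier above the complex of the two partners, in electronic energy at PBE0-D3(BJ)/def2-TZVP//B3LYP-D3(BJ)/def2-SVP in the gas phase. For the two ends of the step there is a -80.2 kcal/mol reaction energy between the separate, relaxed molecules of the two sides, in electronic energy at PBE0-D3(BJ)/def2-TZVP//B3LYP-D3(BJ)/def2-SVP in the gas phase.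

One further set of single points remains. What does it make of the saddle point and of the two ends? These single points give the step a 6.3 kcal/mol barrier above the separated molecules, in electronic energy at ωB97X-D/6-311+G(d,p)//B3LYP-D3(BJ)/def2-SVP in the gas phase. In electronic energy in the gas phase, the change from B3LYP-D3(BJ)/def2-SVP to ωB97X-D/6-311+G(d,p)//B3LYP-D3(BJ)/def2-SVP raises the barrier, counted from the separated molecules, by 4.9 kcal/mol. Last comes a -77.5 kcal/mol reaction energy between the separate, relaxed molecules of the two sides, in electronic energy at ωB97X-D/6-311+G(d,p)//B3LYP-D3(BJ)/def2-SVP in the gas phase.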